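What happens to the atoms in this step, and how high is its barrier?

Start with the groups that the drawing puts on the reacting atoms: `C/[C:7]([C:8](=O)[C@H:2](C)O)=[CH:9]/O>>C[C:7](=[C:8]=O)[C@H:9](O)[C@H:2](C)O`. In this step a carbon-carbon bond forms, a carbon-carbon bond breaks, a carbon-carbon single bond becomes a double bond and a carbon-carbon double bond becomes a single bond; the steps of its class, steps that start from one molecule, taken from two public data sets and computed anew, all share this pattern of bonds between the same elements. For the class it counts which bonds change and which of them share an atom, nothing else in the molecule; no member has more than 10 non-hydrogen atoms.

The reactant is an open chain. C7 carries a methyl group and is double-bonded to C9, and C9 carries a hydroxyl group and one hydrogen, which makes that end of the chain an enol. C7 is also bonded to C8, a ketone carbon, whose other carbon neighbour is C2. C2 is a stereocentre bearing a methyl group, a hydroxyl group and one hydrogen.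

Now read the changes between those labelled atoms. The C2-C8 bond breaks and the C2-C9 bond forms, which gives C2 a new carbon partner. C8-C7 rises to a double bond, and C7-C9 drops to a single bond. At the saddle point, C2, C8, C7 and C9 make up a ring of four atoms. The product is a ketene: C8 is double-bonded to its oxygen and to C7 and bears nothing else, while C9 is a new stereocentre bearing its hydroxyl group, one hydrogen, C7 and C2.

In this class one molecule passes through the saddle point; its barriers here are measured from the minimum at the reactant end of the path, at B3LYP-D3(BJ)/def2-SVP, gas phase, on that level's own geometries and harmonic frequencies. At absolute zero the vibrations still hold energy, the zero-point energy; its change up to the saddle point corrects the electronic barrier. In electronic energy the barrier is 86.2 kcal/mol, with zero-point energy 82.7 kcal/mol: this step's correction comes to -3.5 kcal/mol. 812 of this class's steps give a median correction of -2.6 kcal/mol; their middle four fifths span -3.5 kcal/mol to -1.4 kcal/mol; the step told here lies at the lower end of that range. With 2.6 kcal/mol taken off, the electronic barrier met the barrier with zero-point energy within 1.2 kcal/mol in at least four of five counted steps; the same serves for a further step of the class. Here: 83.6 kcal/mol with the median correction, 82.7 kcal/mol by the calculation: 0.9 kcal/mol apart, inside the margin.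

How often such an estimate holds was counted on some computed cases of the class; for further cases it may hold less often.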